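The ketone `C=[CH:6][CH:1](C)[C:3](C)=[O:9]` carries three groups on C1: a methyl group, the vinyl group that begins at C6, and the acetyl carbon C3. C3 in turn bears its own methyl group and the double bond to O9. The second molecule, `N[OH:5]`, has an amino group on O5, and O5 holds H5.

Which bonds must change to reach `C=CC(C)(O)C(C)ON`? The whole step is `C=[CH:6][CH:1](C)[C:3](C)=[O:9].N[OH:5]>>C=[CH:6][C:3](C)([OH:9])[CH:1](C)[O:5]N`. C3-C6 forms and C1-C6 breaks, so the vinyl group moves from one carbon to its neighbour. C1-O5 forms at the place left free. H5-O5 breaks and O9-H5 forms, and C3-O9 drops to a single bond. The reacting atoms C1, C6, C3, O9, H5 and O5 make up a ring of six atoms at the transition state.

What would one expect from these structures alone? The forecaster reasoned, mistakenly, that nothing on C1 would stabilise a charge at the carbon that the vinyl group leaves; the methyl group there does give a positive charge some stabilisation. It thought that a neutral oxygen should find the ketone a poor partner, and it expected a high barrier on that account. The forecaster argued that the carbon skeleton should move ahead of the hydrogen. It reasoned that O9 would become basic enough to take H5 only once negative charge had built up on it. The forecaster judged that a great deal of bonding would have to be rebuilt before the top, so the transition state should be late. It pictured a shift of the heavy atoms and a trailing hydrogen transfer, which should give the path two stages over a single saddle point.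

Two conventions come before the numbers. For the energies, the level is B3LYP-D3(BJ)/def2-SVP in the gas phase and the energies are given in electronic energy, unless something else is named; a barrier is counted from the complex of the two partners. For the bonds, by bond order is meant the Wiberg bond order in the IAO basis.

Where do the two bonds of C6 and the hydrogen H5 stand on the way up? In the calculation, 26% into the stretch of the path in which the bonds change, the electronic energy at B3LYP-D3(BJ)/def2-SVP in the gas phase stands at 59.8 kcal/mol above the complex of the two partners; C3-C6 is 1.82 Å long (bond order 0.41), C1-O5 is 2.53 Å long (0.04), O9-H5 is 1.59 Å long (0.15), C1-C6 is 1.88 Å long (0.60), H5-O5 is 1.00 Å long (0.72).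

How high is the top? The path reaches a 67.4 kcal/mol barrier in electronic energy above the complex of the two partners at B3LYP-D3(BJ)/def2-SVP in the gas phase. On the same geometries the second level gives a 69.2 kcal/mol barrier in electronic energy above the complex of the two partners at ωB97M-V/def2-TZVP//B3LYP-D3(BJ)/def2-SVP in the gas phase. Set against this height, the blind forecast of 55.0 kcal/mol for the barrier in electronic energy above the complex of the two partners at B3LYP-D3(BJ)/def2-SVP in the gas phase came out 12.4 kcal/mol too low.

Where on the path does this top lie? By the computed bond orders, the transition state comes at 42% of the stretch of the path in which the bonds change. The blind forecast that the transition state would be late does not hold: judged by how far the bond changes have come, the transition state is early.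

Do the bonds change at once or in turn? For the two bonds of the migrating carbon, along the path C3-C6 and C1-C6 change together. For the two bonds of the hydrogen, along the path O9-H5 and H5-O5 change together. As to the sequence of the two pairs, the blind forecast that C3-C6 would change before O9-H5 along the path holds: along the path O9-H5 lags behind C3-C6. The bond of O5 to carbon has its own mark: C1-O5 is half changed at 58% of the stretch of the path in which the bonds change.

Does this sequence divide the path? The blind forecast that the path would run in two stages does not hold: the path has a single stage.

What remains to look at beyond the top is where H5 sits and how close O5 has come to C1. On the product side, 75% into the stretch of the path in which the bonds change, the electronic energy at B3LYP-D3(BJ)/def2-SVP in the gas phase stands at 40.4 kcal/mol above the complex of the two partners; C3-C6 is 1.53 Å long (bond order 0.94), C1-O5 is 2.01 Å long (0.64), O9-H5 is 0.99 Å long (0.72), C1-C6 is 2.30 Å long (0.06), H5-O5 is 1.58 Å long (0.15).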